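`C[N+:1](=[CH2:2])[N-:3]C(=O)C(F)(F)F.Fc1ccccc1[C:4]#[CH:9]>>C[N:1]1[CH2:2][C:4](c2ccccc2F)=[CH:9][N:3]1C(=O)C(F)(F)F`

`COC(=O)[N-:3][N+:1](C)=[CH2:2].Fc1ccccc1[C:4]#[CH:9]>>COC(=O)[N:3]1[N:1](C)[CH2:2][C:4](c2ccccc2F)=[CH:9]1`

The two reactions shown share their class: either one, taken from left to right as drawn, is a 1,3-dipolar cycloaddition of an azomethine imine to an alkyne.

One change separates the two: where the trifluoromethyl member has a trifluoromethyl group on the carbonyl carbon, the methoxy member has a methoxy group on that carbon. The first group is attached through its carbon, the second through its oxygen.

Left-hand side, in both members: two separate molecules. One is the azomethine imine. Its N1 carries a positive charge and a methyl group, is double-bonded to the methylene carbon C2, and is single-bonded to N3, which carries a negative charge and the acyl group. The other is the alkyne, with C4 triple-bonded to the terminal carbon C9 and a fluorophenyl ring on C4.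

Right-hand side, again in both: one molecule, a five-membered ring running N1, C2, C4, C9, N3 and back to N1, with both formal charges gone. Two bonds form, C2-C4 and N3-C9. No connection between two atoms is gone. C2-N1 drops to a single bond, and C4-C9 is triple on the left and double on the right.

The changed group is on no atom whose bonds change, but it is on an atom directly next to one. It is bound to the carbonyl carbon, and that carbon is bound to N3. On the left, N3 is the charged end of the azomethine imine; on the right, it is a ring atom. On both sides the carbonyl carbon stands between the group and N3.

A reaction energy is, for both members, the difference between the separate, relaxed molecules of the two sides, left-hand side subtracted from right-hand side; only the medium changes; the reaction energies stay electronic and at B3LYP-D3(BJ)/def2-SVP; the same structures, those optimised in the gas phase, are used in both media; reaction energies are ranked with their signs, the more negative being the lower, and not ranked at 1.0 kcal/mol or less apart.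

Taken in the gas phase, the reaction energy is -63.6 kcal/mol in the trifluoromethyl member's case and -67.4 kcal/mol in the methoxy member's; the two differ by 3.8 kcal/mol, with the methoxy member the lower.

In a conductor-like polarizable continuum model of toluene, -60.2 kcal/mol is computed as the reaction energy of the trifluoromethyl member, -64.4 kcal/mol as that of the methoxy member; the difference comes to 4.2 kcal/mol, and the lower value belongs to the methoxy member.

The difference, the methoxy member's reaction energy less the trifluoromethyl member's, is itself a reaction energy: that of a formal exchange, the methoxy member's reaction run forwards and the trifluoromethyl member's run backwards.

As the medium changes, the trifluoromethyl member's reaction energy shifts by +3.4 kcal/mol, the methoxy member's by +3.0 kcal/mol; the difference reads -3.8 kcal/mol in the gas phase and -4.2 kcal/mol in the conductor-like model of toluene and so changes by 0.4 kcal/mol.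

From 257 reactions of this class 263 pairs were formed and counted: a reaction energy shifts by 3.1 kcal/mol in the median, a difference by 0.3 kcal/mol (sizes only); eight in ten differences change by 0.7 kcal/mol at most; ranking is possible in the gas phase for 197 pairs: in the conductor-like model of toluene the ranking comes out the same in 191, opposite in none, too close to call in 6; this pair was itself counted for the class.

In the case of one more pair from this class, take the difference in the conductor-like model of toluene to be its value in the gas phase: within 0.7 kcal/mol of that value eight times out of ten; the ranking is kept in 191 of 197 ranked pairs; for a single reaction energy the median shift is 3.1 kcal/mol: at least twice a difference's 0.3 kcal/mol; the 0.7 kcal/mol reflects how the differences scatter, not how accurate the continuum model is.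

In this pair the difference changes by 0.4 kcal/mol, within the rule's 0.7 kcal/mol; in the gas phase as in the conductor-like model of toluene, the lower reaction energy belongs to the methoxy member.

How often such an estimate holds was counted on some computed cases of the class; for further cases it may hold less often.

With the geometries unchanged, a better level, ωB97M-V/def2-TZVP, gives gas-phase reaction energies of -60.1 kcal/mol for the trifluoromethyl member and -64.8 kcal/mol for the methoxy member.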